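`O=[C:2]([NH2:7])[CH:8]1CC1`

A: Begin with the ring in which the bonds change. It has four atoms: H7, N7, C2 and C8. In the reactant `O=[C:2]([NH2:7])[CH:8]1CC1`, H7 is bonded to N7, N7 to the carbonyl carbon C2, and C2 to C8, a carbon of the cyclopropane.

B: And the fourth side of that ring?

A: That side is open in the reactant. H7 and C8 are not bonded there. The whole change is `O=[C:2]([NH2:7])[CH:8]1CC1>>C1C[CH2:8]1.O=[C:2]=[NH:7]`.

B: Then name the bonds one by one.

A: C8-H7 forms. N7-H7 breaks. C2-C8 breaks. The molecule comes apart into two products, `C1CC1` and `[NH:7]=[C:2]=O`. The three-membered carbon ring is the same on both sides of the arrow, and so is the oxygen on C2.

B: N7 keeps one hydrogen, I see, and is drawn with a double bond to C2 in the product. What do we want to learn from the path?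

A: Three things. Where does the transition state lie? How high is it? And where do the three bonds stand at chosen points on the way?

B: We need conventions for all that.

A: For the bonds, bond orders are Wiberg bond orders in the IAO basis and charges are IAO charges. For the energies, unless something else is named, an energy here is an electronic energy at B3LYP-D3(BJ)/def2-SVP in the gas phase, and a barrier is counted from the minimum at the reactant end of the path.

B: Good. Take a point on the way up and look at H7, which sits between N7 and C8. How long are its two contacts, and what has C2-C8 done?

A: In the calculation, at 26% of the stretch of the path in which the bonds change the electronic energy at B3LYP-D3(BJ)/def2-SVP in the gas phase is 70.0 kcal/mol above the minimum at the reactant end of the path, with C8-H7 at 1.46 Å (bond order 0.22), N7-H7 at 1.27 Å (0.55), C2-C8 at 1.76 Å (0.68).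

B: Where does the top come?

A: According to the computed path, the transition state comes at 35% of the stretch of the path in which the bonds change. In terms of the bonds themselves, judged by how far the bond changes have come, the transition state is central.

B: Is there any resting place along the way?

A: On that, the path runs in one stage.

B: How high is the top, then?

A: The saddle point stands for a barrier in electronic energy above the minimum at the reactant end of the path at B3LYP-D3(BJ)/def2-SVP in the gas phase that comes to 77.0 kcal/mol. Single-point energies on the same geometries yield a barrier in electronic energy above the minimum at the reactant end of the path at ωB97M-V/def2-TZVP//B3LYP-D3(BJ)/def2-SVP in the gas phase that comes to 78.8 kcal/mol.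

B: Can you say where each bond passes the midpoint of its own change?

A: For the hydrogen's old bond, N7-H7 reaches half of its change at 29% of the stretch of the path in which the bonds change. For its new bond, C8-H7 reaches half of its change at 36% of that stretch. For the carbon-carbon bond, C2-C8 reaches half of its change at 40% of that stretch.

B: Now go to the product end. What is the gap between C2 and C8 there, and what is the distance from H7 back to N7?

A: Near the end of the stretch, at 97% of the stretch of the path in which the bonds change the electronic energy at B3LYP-D3(BJ)/def2-SVP in the gas phase is 42.9 kcal/mol above the minimum at the reactant end of the path, with C8-H7 at 1.08 Å (bond order 0.86), N7-H7 at 1.82 Å (0.02), C2-C8 at 2.38 Å (0.05).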